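Student: Which bonds change in `o1nc(/[CH:2]=[CH:7]/C(=O)c2ccccc2)c([n+]1[O-])C.[CH:6]1[CH:8]=[CH:5]C[CH:4]=1.C(F)(F)(F)c1cc(cc(c1)C(F)(F)F)NC(Nc1cc(cc(c1)C(F)(F)F)C(F)(F)F)=S>>c1(C)c(no[n+]1[O-])[C@H:2]1[C@@H:5]2C[C@H:4]([C@@H:7]1C(c1ccccc1)=O)[CH:6]=[CH:8]2.c1(C(F)(F)F)cc(C(F)(F)F)cc(NC(=S)Nc2cc(cc(c2)C(F)(F)F)C(F)(F)F)c1`, and what does the transition state of this step look like?

Tutor: Let us read the drawing together. Two bonds form: C2-C5 and C7-C4. C2-C7 turns into a single bond. C5-C8 and C6-C4 each drop to a single bond, and C8-C6 becomes a double bond. The methylene carbon of the cyclopentadiene joins C4 and C5 in the reactant and in the product alike. As drawn, the step is a Diels-Alder reaction of an unsaturated carbonyl compound with a thiourea beside it.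

Now look at what the reacting atoms carry. C2 bears a five-membered ring built from two carbons, two nitrogens and one oxygen. One of those nitrogens has a formal positive charge and bears an oxygen with a formal negative charge, and one ring carbon bears a methyl group. C7 bears a carbonyl group with a phenyl ring on it. C4 and C5 each bear a hydrogen and are bonded to the methylene carbon. The diaryl thiourea is drawn unchanged on both sides of the arrow: each of its two nitrogens bears a hydrogen and an aryl ring with two trifluoromethyl groups.

C2 and C7 carry different groups, and that opens the questions. Do the two new bonds look alike at the saddle point? Which of them is the shorter, C2-C5 or C7-C4? The origin of the geometries and energies is OrbMol v2 (a neural network potential). The potential aims to copy ωB97M-V with def2-TZVPD. Geometries and energies both include a correction from a small network trained on similar steps at the potential's target DFT level.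

At the transition state, C2-C5 in the transition structure, 2.13 Å, is shorter than C7-C4, 2.35 Å. The other picture has C2-C5 measuring 1.57 Å at the path's product end and C7-C4 measuring 1.58 Å in the path's last minimum.

Lengths are one measure, and bond orders are a second; the bond orders are of Wiberg's kind, computed with GFN2-xTB. The transition state has a C2-C5 bond order of 0.34 in the transition structure and a C7-C4 bond order of 0.23. The two alkene carbons are joined by a C2-C7 bond order of 1.41. Around the diene carbons stand a C5-C8 bond order of 1.43, a C8-C6 bond order of 1.39 and a C6-C4 bond order of 1.50.

What remains is the energy: what is the barrier, and where does the step finish? For the energies, counting starts at the reactant-side minimum, with gas-phase electronic energy; at the start of the path the molecules form one complex. The calculation finds a barrier that comes to 14.2 kcal/mol. Set beside it stands an energy change of -24.1 kcal/mol between the two end minima, the products lying together as one complex. A single arrangement and conformer of the partners was followed, and a lower one may exist. The drawing leaves out a hydrogen bond from a hydrogen on nitrogen of the diaryl thiourea to a carbonyl oxygen, present at all three points. The carbonyl group on the alkene lies away from the diene (exo), and the other approach is not told here.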